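`[CH2:7]=[S+:3][O-:2].CC/[CH:8]=[CH:9]/C=O`

The ring of five reacting atoms at the saddle point runs through C7, S3, O2, C9 and C8 and closes back on C7. These atoms come from the two molecules of the reaction as drawn: `[CH2:7]=[S+:3][O-:2].CC/[CH:8]=[CH:9]/C=O>>CC[C@H:8]1[CH2:7][S:3][O:2][C@@H:9]1C=O`. In the first molecule, C7 is a methylene end doubly bonded to S3. S3 carries a formal positive charge and is singly bonded to O2, which carries a formal negative charge. The second molecule holds the double bond C8-C9, with an ethyl group on C8 and a formyl group on C9. Reading across the arrow, two bonds form: C7-C8 and O2-C9. C8-C9 drops to a single bond, and C7-S3 drops to a single bond. The drawn product carries no formal charges, and S3 stands between C7 and O2 in its ring. The step drawn here, read from left to right, is a 1,3-dipolar cycloaddition of a sulfine (a thiocarbonyl oxide) to an alkene.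

The transition state is exo, with formyl as the reference group. It is also s-cis: the oxygen of the carbonyl group on C9 stands on the same side of its bond to C9 as the double bond C8-C9. The saddle point and the minima on both sides were optimised at B3LYP-D3(BJ)/def2-SVP, and every other level here is a single point on those geometries. How high is the barrier at the geometry's own level? What does each single point give for the same saddle point, and how far does each differ from the geometry's own level?

What follows is electronic energy at B3LYP-D3(BJ)/def2-SVP in the gas phase wherever nothing else is named, with each barrier counted from the separated molecules. For the saddle point, the calculation gives a barrier in electronic energy above the separated molecules at B3LYP-D3(BJ)/def2-SVP in the gas phase that comes to 6.6 kcal/mol. A change of basis set alone brings a barrier in electronic energy above the separated molecules at B3LYP-D3(BJ)/def2-TZVP//B3LYP-D3(BJ)/def2-SVP in the gas phase that comes to 15.2 kcal/mol. A single point with a different functional on that same basis set brings a barrier in electronic energy above the separated molecules at M06-2X/def2-TZVP//B3LYP-D3(BJ)/def2-SVP in the gas phase that comes to 18.0 kcal/mol. The remaining functional, again as a single point, yields a barrier in electronic energy above the separated molecules at ωB97M-V/def2-TZVP//B3LYP-D3(BJ)/def2-SVP in the gas phase that comes to 18.7 kcal/mol.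

What separates the two sides of the step at each of these levels? The geometry's own level yields a reaction energy in electronic energy between the separate, relaxed molecules of the two sides at B3LYP-D3(BJ)/def2-SVP in the gas phase that comes to -40.7 kcal/mol. The change of basis set brings a reaction energy in electronic energy between the separate, relaxed molecules of the two sides at B3LYP-D3(BJ)/def2-TZVP//B3LYP-D3(BJ)/def2-SVP in the gas phase that comes to -22.6 kcal/mol. The next single point carries a reaction energy in electronic energy between the separate, relaxed molecules of the two sides at M06-2X/def2-TZVP//B3LYP-D3(BJ)/def2-SVP in the gas phase that comes to -33.0 kcal/mol. The remaining one carries a reaction energy in electronic energy between the separate, relaxed molecules of the two sides at ωB97M-V/def2-TZVP//B3LYP-D3(BJ)/def2-SVP in the gas phase that comes to -32.2 kcal/mol.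

Each single point can now be set against the geometry's own level for the saddle point, in the same order. Set against B3LYP-D3(BJ)/def2-SVP, B3LYP-D3(BJ)/def2-TZVP//B3LYP-D3(BJ)/def2-SVP raises the barrier, counted from the separated molecules, by 8.6 kcal/mol, both in electronic energy in the gas phase. Next in the sequence, set against B3LYP-D3(BJ)/def2-SVP, M06-2X/def2-TZVP//B3LYP-D3(BJ)/def2-SVP raises the barrier, counted from the separated molecules, by 11.5 kcal/mol, both in electronic energy in the gas phase. Finally, set against B3LYP-D3(BJ)/def2-SVP, ωB97M-V/def2-TZVP//B3LYP-D3(BJ)/def2-SVP raises the barrier, counted from the separated molecules, by 12.1 kcal/mol, both in electronic energy in the gas phase.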